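`C[C:4]1(C)[CH:3]=[C:9](c2cc(F)cc(F)c2)[CH:8]=[CH:2][S:5]1>>C[C:4](C)=[CH:3]/[C:9](c1cc(F)cc(F)c1)=[CH:8]\[CH:2]=[S:5]`

`C[C:4]1(C)[CH:3]=[C:9](c2cccc(Cl)c2)[CH:8]=[CH:2][S:5]1>>C[C:4](C)=[CH:3]/[C:9](c1cccc(Cl)c1)=[CH:8]\[CH:2]=[S:5]`

The two reactions shown share their class: either one, taken from left to right as drawn, is a six-electron ring opening of a 2H-thiopyran, in which the bond from sulfur to the saturated ring carbon breaks, to an open-chain thiocarbonyl compound with a cis middle double bond.

Both reactions share one frame. On the left-hand side of the 3,5-difluorophenyl member and of the 3-chlorophenyl member stands a six-membered ring made of S5, C4, C3, C9, C8 and C2. C4 carries two methyl groups and is bonded to S5. The ring has two drawn double bonds, C3-C9 and C8-C2. On the right-hand side of each member stands an open chain, with S5 at one end and C4 with its methyl groups at the other.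

The same bonds change in both members. S5-C4 breaks, and the ring is gone. C4-C3 rises to a double bond, C9-C8 rises to a double bond, and S5-C2 rises to a double bond, which makes the thiocarbonyl end of the chain. C3-C9 drops to a single bond, and C8-C2 drops to a single bond.

The one group that differs is the aryl group on C9: 3,5-difluorophenyl in one member, 3-chlorophenyl in the other. On both sides of each reaction it sits directly on C9, the atom shared by C3-C9 and C9-C8. The halogens stand out on the aryl ring, each two ring bonds away from the carbon bonded to C9: two fluorines in the 3,5-difluorophenyl member, one chlorine in the 3-chlorophenyl member.

Right-hand side less left-hand side, taken between the reactant and the product, each at its lowest located minimum: that is either member's reaction energy; what is compared throughout is the electronic reaction energy at B3LYP-D3(BJ)/def2-SVP; in the solvent model no structure is relaxed again: reactants and products stand as optimised in the gas phase; lower means further towards the negative; at 1.0 kcal/mol or less apart, two reaction energies are too close to call. Taken in the gas phase, the reaction energy is 13.2 kcal/mol in the 3,5-difluorophenyl member's case and 14.5 kcal/mol in the 3-chlorophenyl member's; the two differ by 1.3 kcal/mol, with the 3,5-difluorophenyl member the lower. The 3,5-difluorophenyl member's reaction energy in a conductor-like polarizable continuum model of acetonitrile amounts to 11.7 kcal/mol, the 3-chlorophenyl member's to 13.3 kcal/mol; the difference comes to 1.6 kcal/mol, and the lower value belongs to the 3,5-difluorophenyl member. The 3-chlorophenyl member's reaction energy less the 3,5-difluorophenyl member's equals the energy of an exchange on paper, in which the 3-chlorophenyl member's reaction runs forwards and the 3,5-difluorophenyl member's backwards. The shifts from the gas phase to the conductor-like model of acetonitrile are -1.5 kcal/mol (the 3,5-difluorophenyl member) and -1.2 kcal/mol (the 3-chlorophenyl member); the difference reads +1.3 kcal/mol in the gas phase and +1.6 kcal/mol in the conductor-like model of acetonitrile and so changes by 0.3 kcal/mol. For this class the count runs over 222 pairs, which draw on 205 reactions: signs aside, the median is 1.5 kcal/mol for a reaction energy's shift and 0.6 kcal/mol for a difference's change, and 1.3 kcal/mol bounds the change in eight pairs out of ten; ranking is possible in the gas phase for 181 pairs: in the conductor-like model of acetonitrile the ranking comes out the same in 173, opposite in none, too close to call in 8; that count includes this pair. For a pair of the class that was not counted, take the difference in the conductor-like model of acetonitrile to be its value in the gas phase: within 1.3 kcal/mol of that value eight times out of ten; the lower member stays the lower in 173 of 181 pairs that can be ranked; for a single reaction energy the median shift is 1.5 kcal/mol, two times the difference's 0.6 kcal/mol or more; the 1.3 kcal/mol reflects how the differences scatter, not how accurate the continuum model is. In this pair the difference changes by 0.3 kcal/mol, within the rule's 1.3 kcal/mol; in the gas phase as in the conductor-like model of acetonitrile, the lower reaction energy belongs to the 3,5-difluorophenyl member.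

How often such an estimate holds was counted on some computed cases of the class; for further cases it may hold less often.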